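`C[C:9](C)=[CH2:4].N[NH:2][CH:1]=O`

Two methyl groups sit on C9 of `C=C(C)C`, and N2 of `NNC=O` carries a formyl group and a terminal amino group; as drawn, the step is `C[C:9](C)=[CH2:4].N[NH:2][CH:1]=O>>C[C:9](C)([CH:1]=O)[CH2:4][NH:2]N`. The class of this step gathers steps that start from two molecules, drawn from a public data set and recomputed alike, in each of which, as here, a carbon-carbon bond forms, a carbon-nitrogen bond forms, a carbon-nitrogen bond breaks and a carbon-carbon double bond becomes a single bond. For the class it counts which bonds change and which of them share an atom, nothing else in the molecules; no member has more than 10 non-hydrogen atoms. The alkene is isobutene, whose double bond joins C9, a carbon with no hydrogen of its own, to C4, a methylene end bearing two hydrogens. The other molecule is formylhydrazine: N2 bears one hydrogen and is bonded to C1, the formyl carbon, and C1 bears one hydrogen and a doubly bonded oxygen. C9-C1 forms, joining the formyl carbon to the substituted end of the alkene. C4-N2 forms, joining the nitrogen to the methylene end. N2-C1 breaks, which parts the formyl group from the nitrogen. C9-C4 drops to a single bond. At the saddle point, the reacting atoms C9, C1, N2 and C4 form a ring of four atoms. The product, `C[C:9](C)([CH:1]=O)[CH2:4][NH:2]N`, is an aldehyde with a new carbon-carbon bond and a new carbon-nitrogen bond: C9 now bears C1, C4 and the two methyl groups, C4 bears N2 and its two hydrogens, and N2 bears C4, one hydrogen and the amino group. On geometries from B3LYP-D3(BJ)/def2-SVP throughout: electronic energies in the gas phase, with barriers from the separated molecules. +4.2 kcal/mol: by so much this step's barrier moves from B3LYP-D3(BJ)/def2-SVP, 52.2 kcal/mol, to ωB97M-V/def2-TZVP, 56.4 kcal/mol. For that change the class's median is +3.7 kcal/mol over 217 steps computed alike; eight of ten lie between +2.1 kcal/mol and +5.5 kcal/mol; this step lies inside that span. To estimate the barrier at ωB97M-V/def2-TZVP of a next step computed alike, take its barrier at B3LYP-D3(BJ)/def2-SVP, add the median of the class and keep 1.8 kcal/mol as allowance; eight of ten or more of the counted steps lay inside. Left as it stands, this step's 52.2 kcal/mol at B3LYP-D3(BJ)/def2-SVP lies 4.2 kcal/mol from its barrier at ωB97M-V/def2-TZVP; the class's median added gives a sum of 55.9 kcal/mol, 0.5 kcal/mol away: within the allowance. The 217 steps counted include this step.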